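`CC(C)C/[CH:8]=[CH:1]/[O:4][CH2:5][CH:2]=[CH2:6]`

Look at the ring of atoms in which the bonds change: C8, C1, O4, C5, C2 and C6. In the starting ether `CC(C)C/[CH:8]=[CH:1]/[O:4][CH2:5][CH:2]=[CH2:6]` these six atoms are a chain. C8 and C1 share a double bond, O4 links C1 to the methylene C5, and C2 and C6 share the other double bond at the chain's end. What has to happen to reach the aldehyde `CC(C)C[C@@H:8]([CH2:6][CH:2]=[CH2:5])[CH:1]=[O:4]`? C8-C6 forms and O4-C5 breaks. Around them the double bonds move over: C1-O4 rises to a double bond, C5-C2 rises to a double bond, C8-C1 drops to a single bond, C2-C6 drops to a single bond. At the saddle point the reacting atoms form a ring of six atoms, and its shape is a chair. The isobutyl group on C8 takes no part in any of this.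

Where was that saddle point found? It was optimised, like the minima on both sides, at B3LYP-D3(BJ)/def2-SVP in the gas phase; every other level is a single point on those structures. Before you hear any energy, take down the convention: what follows is electronic energy at B3LYP-D3(BJ)/def2-SVP in the gas phase wherever nothing else is named, with each barrier counted from the reactant at its lowest located minimum.

Two questions are open. How high is the barrier at the geometry's own level? And how much does that number differ when the energies come from the other levels? Here is the whole series for you: the barrier in electronic energy above the reactant at its lowest located minimum in the gas phase, always with the saddle point and the minima on both sides as optimised at B3LYP-D3(BJ)/def2-SVP, comes to 27.3 kcal/mol at B3LYP-D3(BJ)/def2-SVP, 25.4 kcal/mol at B3LYP-D3(BJ)/def2-TZVP, 32.0 kcal/mol at M06-2X/6-311+G(d,p), 32.1 kcal/mol at ωB97M-V/def2-TZVP, 33.9 kcal/mol at ωB97X-D/def2-SVP and 32.3 kcal/mol at ωB97X-D/def2-TZVP.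

Now turn to the reaction energies, for the geometry's own level only. The step comes out with a -15.2 kcal/mol reaction energy in electronic energy between the separate, relaxed molecules of the two sides at B3LYP-D3(BJ)/def2-SVP in the gas phase.

What remains are the shifts, level by level, in the same order as before. You begin with the level that keeps the name of the functional: set against B3LYP-D3(BJ)/def2-SVP, B3LYP-D3(BJ)/def2-TZVP//B3LYP-D3(BJ)/def2-SVP lowers the barrier, counted from the reactant at its lowest located minimum, by 1.9 kcal/mol, both in electronic energy in the gas phase. Next in line, set against B3LYP-D3(BJ)/def2-SVP, M06-2X/6-311+G(d,p)//B3LYP-D3(BJ)/def2-SVP raises the barrier, counted from the reactant at its lowest located minimum, by 4.7 kcal/mol, both in electronic energy in the gas phase. Then, set against B3LYP-D3(BJ)/def2-SVP, ωB97M-V/def2-TZVP//B3LYP-D3(BJ)/def2-SVP raises the barrier, counted from the reactant at its lowest located minimum, by 4.8 kcal/mol, both in electronic energy in the gas phase. Two levels are left for you. For one of them, set against B3LYP-D3(BJ)/def2-SVP, ωB97X-D/def2-SVP//B3LYP-D3(BJ)/def2-SVP raises the barrier, counted from the reactant at its lowest located minimum, by 6.6 kcal/mol, both in electronic energy in the gas phase. For the other, set against B3LYP-D3(BJ)/def2-SVP, ωB97X-D/def2-TZVP//B3LYP-D3(BJ)/def2-SVP raises the barrier, counted from the reactant at its lowest located minimum, by 5.0 kcal/mol, both in electronic energy in the gas phase.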